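Take only the drawing to begin with: `O=[C:6]=[C:4](Cl)Cl.c1cc([C:7]#[CH:5])co1>>O=[C:6]1[C:4](Cl)(Cl)[CH:5]=[C:7]1c1ccoc1`. What sits on the reacting atoms? C4 carries two chlorine atoms and is doubly bonded to C6, and C6 is doubly bonded to oxygen as well. At the other end of the drawing, C7 bears the furan ring and C5 bears a hydrogen, with a triple bond between those two carbons. Partner A is `O=[C:6]=[C:4](Cl)Cl`, which bears C4 and C6, and partner B is `[CH:5]#[C:7]c1ccoc1`, which bears C5 and C7. The step drawn here, read from left to right, is a [2+2] cycloaddition of a ketene with an alkyne to a cyclobutenone.

What must change? Two bonds form, C4-C5 and C6-C7. C4-C6 drops to a single bond, and C7-C5 drops to a double bond. The drawn product holds a ring of four carbon atoms. The drawing leaves three things open: how far each bond has come at the saddle point, which partner gives electrons, and what the climb costs.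

Start with distance. The optimised saddle point has lengths of 2.73 Å for C4-C5 and 1.73 Å for C6-C7 at the transition state. For comparison, the finished ring has a C4-C5 distance of 1.51 Å at the product end of the path and a C6-C7 distance of 1.50 Å. A distance is one witness; what do the bond orders say? Bond orders are Wiberg bond orders in the IAO basis and charges are IAO charges, at B3LYP-D3(BJ)/def2-SVP. The saddle point carries a bond order of 0.15 for C4-C5 at the transition state and a bond order of 0.55 for C6-C7. The two multiple bonds of the partners stand at a bond order of 1.39 for C4-C6 and a bond order of 2.20 for C7-C5.

Which of the two new bonds has come further? At the transition state, C6-C7 is further along than C4-C5. In numbers, C4-C5 has covered 15% of the way to its product bond order at the transition state, and C6-C7 has covered 55% of the way to its product bond order. Where does that place the saddle point on the path? On average the two forming bonds stand at 35% of their change in bond order, with a synchronicity of 0.43 at the transition state. This is an early transition state.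

Which partner gives electrons? The orbitals offer one test: the gap from the HOMO of partner B to the LUMO of partner A at B3LYP-D3(BJ)/def2-SVP, 3.8 eV, is smaller than the gap from the HOMO of partner A to the LUMO of partner B at B3LYP-D3(BJ)/def2-SVP, 6.0 eV. The charges offer a second: partner B has given up 0.26 e of charge at the transition state, and partner A has taken up 0.26 e of charge at the transition state.

Only now the energy. Here the level is ωB97M-V/def2-TZVP//B3LYP-D3(BJ)/def2-SVP in the gas phase, energies are told in electronic energy and a barrier is measured from the complex of the two partners, save where something else is named. How high is the climb? The calculation arrives at a barrier that comes to 24.7 kcal/mol above the complex of the two partners, in electronic energy at ωB97M-V/def2-TZVP//B3LYP-D3(BJ)/def2-SVP in the gas phase. What is paid to bend each partner into shape, and what does their contact return? The 29.0 kcal/mol of electronic energy to distort partner A, the 7.2 kcal/mol of electronic energy to distort partner B and the electronic interaction energy of -22.3 kcal/mol between them add up to the barrier of 13.9 kcal/mol in electronic energy above the separated molecules at B3LYP-D3(BJ)/def2-SVP in the gas phase. Where does the step end? The path closes with a reaction energy of -52.3 kcal/mol between the minima at the two ends of the path, in electronic energy at ωB97M-V/def2-TZVP//B3LYP-D3(BJ)/def2-SVP in the gas phase.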